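In `C/[N:5]=[N+:8](\C)[N-:9]C(=O)C(F)(F)F.CC(=O)O[CH:3]=[CH2:7]>>CC(=O)O[C@H:3]1[N:5](C)[N:8](C)[N:9](C(=O)C(F)(F)F)[CH2:7]1`, the bonds to be made are N5-C3 and N9-C7, and none has to be broken outright. As drawn, from left to right, this step is a 1,3-dipolar cycloaddition of an azimine to an alkene.

What does the azimine bring to those bonds? Drawn as `C/[N:5]=[N+:8](\C)[N-:9]C(=O)C(F)(F)F`, it is an open chain of three nitrogens, N5, N8 and N9. N5 carries a methyl group and a double bond to N8. N8, the middle atom, carries a second methyl group and the formal positive charge. N9 carries the formal negative charge and a trifluoroacetyl group, attached through its carbonyl carbon.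

What does the alkene bring? Drawn as `CC(=O)O[CH:3]=[CH2:7]`, it is vinyl acetate, with a double bond between C3 and C7. C3 carries one hydrogen and the oxygen of the acetoxy group. C7 is a methylene end, with two hydrogens.

Which atom meets which? The labels pair the ends of the nitrogen chain with the ends of the double bond: N5 with the oxygen-bearing C3, and N9 with the methylene C7. The middle atom N8 takes no new partner.

Which double bonds are given up? N5-N8 drops to a single bond, and C3-C7 drops to a single bond.

What is new in the product? Drawn as `CC(=O)O[C@H:3]1[N:5](C)[N:8](C)[N:9](C(=O)C(F)(F)F)[CH2:7]1`, it has a ring of five atoms, C3, N5, N8, N9 and C7, and it carries no formal charges. C3 now bears the acetoxy group, one hydrogen, N5 and C7, and is drawn with a defined configuration. N9 bears the trifluoroacetyl group, N8 and C7.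

On geometries from B3LYP-D3(BJ)/def2-SVP throughout: electronic energies in the gas phase, with barriers from the complex of the two partners. The two molecules first bind to a complex that lies 12.2 kcal/mol below them at B3LYP-D3(BJ)/def2-SVP; from the separated molecules the saddle point stands at 1.2 kcal/mol: the barriers here count from the complex, where the climb starts. One caution: in a basis of this size each partner borrows the other's basis functions once the two are close, which lowers the complex and the transition state by a few kcal/mol against the separated molecules (basis-set superposition).

The barrier of this step: 13.4 kcal/mol at B3LYP-D3(BJ)/def2-SVP; 17.8 kcal/mol at ωB97M-V/def2-TZVP; the move, +4.4 kcal/mol. That move has a median of +4.7 kcal/mol in its class (186 steps computed alike) and runs from +2.8 kcal/mol to +6.3 kcal/mol in eight of ten: this step lies inside that span. For a next step of this class computed alike: add the class's median to the barrier at B3LYP-D3(BJ)/def2-SVP and allow for 1.9 kcal/mol: in eight of ten or more of these steps the sum lay that near the barrier at ωB97M-V/def2-TZVP. For this step too the sum came within the allowance: 18.1 kcal/mol, 0.3 kcal/mol from its barrier at ωB97M-V/def2-TZVP; with nothing added the two barriers lie 4.4 kcal/mol apart; this step is itself among the 186 steps counted.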